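`CC(C)/[CH:2]=[S+:9]/[O-:1].C1CC1[C:8]#[CH:6]`

Take C2-C6 and O1-C8, the two new bonds that have to be made, and find their atoms in the reaction as drawn: `CC(C)/[CH:2]=[S+:9]/[O-:1].C1CC1[C:8]#[CH:6]>>CC(C)[C@@H:2]1[S:9][O:1][C:8](C2CC2)=[CH:6]1`. As drawn, from left to right, this step is a 1,3-dipolar cycloaddition of a sulfine (a thiocarbonyl oxide) to an alkyne.

What do you have on the left? One molecule is the sulfine `CC(C)/[CH:2]=[S+:9]/[O-:1]`. Its C2 is a carbon with one hydrogen and an isopropyl group, joined by a double bond to S9, and S9 is joined by a single bond to O1. Look at the formal charges: S9 is drawn with a plus charge and O1 with a minus charge. The other molecule is the alkyne `[CH:6]#[C:8]C1CC1`, and its triple bond is C6-C8. Which end carries what? C6 is the terminal carbon, with one hydrogen, and C8 carries the cyclopropyl group, a three-membered ring of carbon atoms.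

Now pair the ends. Where does C2 go? To C6, the end of the alkyne with the hydrogen. Where does O1 go? To C8, the end with the cyclopropyl group. You see that C2-C6 forms at one end of the sulfine and O1-C8 forms at the other, with C2, S9 and O1 spanning the two carbons of the triple bond.

What has to give way? As drawn, no bond breaks outright. C2-S9 drops to a single bond. C6-C8, triple on the left, is a double bond on the right. S9-O1 is drawn single on both sides, and the product shows neither formal charge.

What is new in the product? You get a ring of five atoms, C2, S9, O1, C8 and C6. C2 is now a stereocentre, with the isopropyl group and its hydrogen, and S9 is neutral, with two ring bonds.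

Counted from the separated molecules; in this class two molecules meet at the saddle point; all at B3LYP-D3(BJ)/def2-SVP in the gas phase, the geometries and harmonic frequencies too. Zero-point energy is what a molecule's vibrations keep at absolute zero; a barrier takes in its change from starting point to saddle point. A correction of +0.8 kcal/mol leads from 10.4 kcal/mol in electronic energy to 11.2 kcal/mol with zero-point energy. Four in five of 615 counted reactions of the class show a correction from +0.7 kcal/mol to +1.3 kcal/mol, median +1.0 kcal/mol. A margin of 0.3 kcal/mol around the electronic barrier plus 1.0 kcal/mol took in at least four in five of these reactions: keep it for a further reaction. Here: 10.4 kcal/mol plus 1.0 kcal/mol makes 11.4 kcal/mol, against 11.2 kcal/mol computed: 0.2 kcal/mol apart, inside the margin. The def2-SVP basis is too small for the bonds of oxidised sulfur. B3LYP-D3(BJ)/def2-SVP puts this step's electronic barrier too low: on the same geometries ωB97M-V/def2-TZVP gives 20.6 kcal/mol.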